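The drawing `CC(C)(C)O[C:9]1=[CH:5][O:1][C:6]1(C)C>>CC(C)(C)O[C:9]([CH:5]=[O:1])=[C:6](C)C` puts a tert-butoxy group on C9, two methyl groups on C6 and one hydrogen on C5.

The step drawn here, read from left to right, is a four-electron ring opening of a 2H-oxete.

What is the reactant? It is `CC(C)(C)O[C:9]1=[CH:5][O:1][C:6]1(C)C`, a four-membered ring of the atoms O1, C5, C9 and C6. The ring holds one double bond, between C9 and C5, and the ether oxygen of the tert-butoxy group stands on one end of that double bond. O1 is the ring oxygen, bonded to C5 on one side and to C6 on the other.

What is the product? It is `C[C:6](C)=[C:9]([CH:5]=[O:1])OC(C)(C)C`, an open chain with no ring left. C5 and O1 now make up an aldehyde group, and C9 and C6 make up a tetrasubstituted alkene. The two double bonds are joined through C5-C9, which makes the product a conjugated unsaturated aldehyde.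

Which bonds change between the two? O1-C6 breaks, and this is the one bond that is lost outright. O1-C5 rises to a double bond. C9-C6 rises to a double bond. C5-C9 drops to a single bond.

As its zero a barrier has the reactant at its lowest located minimum; the structures are the gas-phase ones throughout, and a solvent model is laid on them in single-point calculations; one level serves throughout, B3LYP-D3(BJ)/def2-SVP, and the energies are electronic.

This step's barrier stands at 26.2 kcal/mol in the gas phase and at 24.6 kcal/mol in a conductor-like polarizable continuum model of acetonitrile: the change of medium shifts the barrier by -1.6 kcal/mol.

With 318 steps of this class counted, the shifts centre on a median of -1.7 kcal/mol, with eight of ten inside -2.4 kcal/mol to -0.8 kcal/mol; this step is one of the counted; it lies within that span.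

Turning to a further step of this class, take 1.7 kcal/mol off the value in the gas phase, and the result estimates that step's barrier in the conductor-like model of acetonitrile, plus or minus 0.9 kcal/mol (so far does the span reach from its median); the margin speaks of the shift alone and leaves open whether the continuum model is right; the margin of this class is larger than half of its median shift (0.9 kcal/mol against 1.7 kcal/mol): in eight of ten counted steps the barrier shifts the same way, by -2.4 kcal/mol at one end and -0.8 kcal/mol at the other.

Worked through for this step, 26.2 kcal/mol less 1.7 kcal/mol equals 24.5 kcal/mol, and the calculation in the conductor-like model of acetonitrile has 24.6 kcal/mol, so that 0.1 kcal/mol lies between the two, inside the margin; the barrier in the gas phase, left as it is, lies 1.6 kcal/mol from the value computed in the conductor-like model of acetonitrile.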